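`C[N:4]1[C@H]2C=C[C@@H]1[CH2:6]2`

The bonds to be made and broken, N4-H6 and C6-H6, belong to this step: `C[N:4]1[C@H]2C=C[C@@H]1[CH2:6]2>>C[NH+:4]1[C@H]2C=C[C@@H]1[CH-:6]2`. This step is classed by the bonds that change in it: a hydrogen-nitrogen bond forms and a carbon-hydrogen bond breaks; the other members are steps that start from one molecule, taken from two public data sets and computed anew, that share this pattern. Membership goes by the changing bonds and by which of them share an atom, not by what else the molecule bears; the largest member has 9 non-hydrogen atoms.

What is the reactant? It is a neutral bicyclic molecule with six ring atoms and a methyl group on nitrogen. Two bridgehead carbons are joined by three bridges: two carbons that carry a double bond, the single atom N4, and the single atom C6. The two one-atom bridges and the two bridgeheads make up a four-membered ring.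

What sits at the reacting atoms? N4 bears the methyl group and both bridgehead carbons, and it holds no hydrogen. C6 bears both bridgehead carbons, H6 and a second hydrogen. N4 and C6 share no bond: H6 has to pass between two atoms that are linked only through the bridgeheads.

What is new in the product? C6-H6 breaks, and the new bond is N4-H6. N4 now bears the former H6 and a formal positive charge. C6 now bears one hydrogen, both bridgehead carbons and a formal negative charge, and the product as a whole is neutral.

The geometries come from B3LYP-D3(BJ)/def2-SVP; the barriers, electronic energies in the gas phase, count from the minimum at the reactant end of the path. 68.0 kcal/mol at B3LYP/def2-SVP, 67.7 kcal/mol at B3LYP-D3(BJ)/def2-SVP: this step's barrier moves by -0.3 kcal/mol between the two. Eight of ten of the 223 steps of its class computed alike show a move between -0.6 kcal/mol and +0.2 kcal/mol, with a median of -0.2 kcal/mol: this step lies inside that span. In the median the class hardly moves, by -0.2 kcal/mol: what matters is the allowance; what carries over to a next step computed alike is the barrier at B3LYP/def2-SVP plus the class's median, with an allowance of 0.4 kcal/mol, as an estimate of the barrier at B3LYP-D3(BJ)/def2-SVP: in the class itself that held for eight of ten or more of the steps. This step's own barriers, 68.0 kcal/mol at B3LYP/def2-SVP and 67.7 kcal/mol at B3LYP-D3(BJ)/def2-SVP, differ by 0.3 kcal/mol; with the median added the sum reads 67.8 kcal/mol and misses by 0.1 kcal/mol: within the allowance. The 223 steps counted include this step.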